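One molecule, `[N:1]#[C:8][C:7]#[C:2][CH2:6][OH:5]`, stands at the start of all three paths, and what separates them is the atom or group that moves. Its chain runs from C6, the methylene carbon that carries the hydroxyl group with O5, through the triple bond C2-C7 to the cyano carbon C8 and on to the nitrogen N1.

Path 3 moves a hydrogen from one end of this chain to the other: `O[CH2:6][C:2]#[C:7][C:8]#[N:1]>>O[CH:6]=[C:2]=[C:7]=[C:8]=[NH:1]`. The C6-H6 bond breaks and the N1-H6 bond forms. C6-C2 rises to a double bond, and C7-C8 rises to a double bond, while the triple bonds C2-C7 and C8-N1 drop to double bonds. The reacting atoms form a ring of six atoms at the transition state, and the product is `N=C=C=C=CO`.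

Path 2 moves the oxygen instead, across the neighbouring carbons: `N#C[C:7]#[C:2][CH2:6][OH:5]>>N#C[C:7](=[C:2]=[CH2:6])[OH:5]`. The O5-C6 bond breaks and the O5-C7 bond forms, while C6-C2 rises to a double bond and C2-C7 drops to a double bond. Here the reacting atoms form a ring of four atoms at the transition state. The product, `C=C=C(O)C#N`, keeps its cyano group in place.

Path 1 leaves the hydroxyl end untouched and reattaches the cyano group through its nitrogen: `OCC#[C:7][C:8]#[N:1]>>OCC#[C:7][N+:1]#[C-:8]`. The C7-C8 bond breaks and the C7-N1 bond forms, with a ring of three reacting atoms at the transition state. In the product, `[C-:8]#[N+:1][C:7]#CCO`, N1 is bonded to C7 and C8 is the terminal carbon of an isocyano group.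

Three questions stand open. What do the bonds in change look like at each transition state? How high is each barrier? And where does each product lie?

For the structures that come next, by bond order is meant the Wiberg bond order in the IAO basis, by charge the IAO charge, at B3LYP-D3(BJ)/def2-SVP. Along the hydrogen shift, the optimised structure has lengths of 1.33 Å for N1-H6 and 1.71 Å for C6-H6 at the transition state of path 3. The charge distribution there puts 0.22 e on H6, -0.05 e on C6 and -0.30 e on N1.

The oxygen shift comes next. For this migrating atom and its two carbons, O5-C6 at the transition state of path 2, 1.72 Å, is longer than O5-C7, 1.67 Å. The charges in this structure are -0.43 e on O5 at the transition state of path 2, 0.06 e on C7 and -0.01 e on C6.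

Then the three-atom ring of the cyano shift has lengths of 1.73 Å for C7-N1 and 1.49 Å for C7-C8 at the transition state of path 1. Its atoms carry -0.10 e on N1, 0.01 e on C7 and 0.00 e on C8.

With the three saddle points described, the energies can be placed on them. For all that follows, the level is ωB97M-V/def2-TZVP//B3LYP-D3(BJ)/def2-SVP in the gas phase and the energies are given in electronic energy, unless something else is named; a barrier is counted from the minimum at the reactant end of the path. Set side by side, the three paths stand in rising order of the barrier in electronic energy above the minimum at the reactant end of the path at ωB97M-V/def2-TZVP//B3LYP-D3(BJ)/def2-SVP in the gas phase: path 1, 62.6 kcal/mol; path 2, 68.4 kcal/mol; path 3, 91.8 kcal/mol.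

As for the verdict, path 1 is favoured over path 2, of the paths computed. The gap between these two is plain from the calculation: the barrier in electronic energy above the minimum at the reactant end of the path at ωB97M-V/def2-TZVP//B3LYP-D3(BJ)/def2-SVP in the gas phase of path 2 lies 5.8 kcal/mol above that of path 1. For the hydrogen shift, the barrier in electronic energy above the minimum at the reactant end of the path at ωB97M-V/def2-TZVP//B3LYP-D3(BJ)/def2-SVP in the gas phase of path 3 lies 29.2 kcal/mol above that of path 1.

How do the saddle points stand along their own paths? In the calculation, the transition state of path 3 is late, the transition state of path 2 is central, and the transition state of path 1 is early.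

And where do the three products lie? In rising order of the reaction energy in electronic energy between the minima at the two ends of the path at ωB97M-V/def2-TZVP//B3LYP-D3(BJ)/def2-SVP in the gas phase: path 2, -1.5 kcal/mol; path 1, 25.1 kcal/mol; path 3, 27.0 kcal/mol.

The optimisations that produced these structures carry energies of their own. There the hydrogen shift comes to a barrier of 88.0 kcal/mol in electronic energy above the minimum at the reactant end of the path at B3LYP-D3(BJ)/def2-SVP in the gas phase on path 3. The oxygen shift comes to a barrier of 70.5 kcal/mol in electronic energy above the minimum at the reactant end of the path at B3LYP-D3(BJ)/def2-SVP in the gas phase on path 2. The cyano shift comes to a barrier of 66.7 kcal/mol in electronic energy above the minimum at the reactant end of the path at B3LYP-D3(BJ)/def2-SVP in the gas phase on path 1.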